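I start from the drawing, with nothing else in front of me: `Cl[C:2]1=[CH:1][CH:8]=[CH:7]CC1.CC[C:6]#[C:4]C(=O)OC>>CC[C:6]1=[C:4](C(=O)OC)[C@@H:7]2CC[C@@:2]1(Cl)[CH:1]=[CH:8]2`. The forecaster pictured the diene of the chlorinated ring adding across the triple bond of the ester. The step drawn here, read from left to right, is a Diels-Alder reaction with an alkyne as the dienophile. Turning an acyl group about its bond to the alkyne carbon can give more than one saddle point, and only one of them is given here, so its barrier is not shown to be the lowest; in a check of twelve reactions of ester and ketone alkynes (b3lyp-d3bj with def2-svp, three starts each, one group turned) two or three were found, the next about as high as the lowest on ten. Partner A is `Cl[C:2]1=[CH:1][CH:8]=[CH:7]CC1`, which bears C1, C2, C7 and C8, and partner B is `CC[C:6]#[C:4]C(=O)OC`, which bears C4 and C6.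

I read the atoms now. C2 bears the chlorine. C7 is the bare end of the diene. C4 bears the ester group. C6 bears the ethyl group. Two bonds form: C2-C6 and C7-C4. C1-C8 rises to a double bond. C2-C1 drops to a single bond. C8-C7 drops to a single bond. C6-C4 is a triple bond on the left and a double bond on the right. That is my inventory, and I commit to it.

Now the reasoning from the structures alone. The forecaster reasoned that the ester should make C6 the more electrophilic end of the triple bond. It reasoned that the chlorine should leave C7 as the more nucleophilic end of the diene. The forecaster concluded that joining C2 to C6 and C7 to C4 would be the mismatched pairing. It reasoned that the two biases would pull in opposite directions. The forecaster expected a rather synchronous saddle point, with C2-C6 slightly shorter than C7-C4.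

The height of the barrier comes next in that reasoning. The forecaster thought one ester should activate the triple bond moderately. It thought the cyclic diene should already be in its reactive shape. The ethyl group on C6 would press on the bond forming at the chlorinated carbon, in the forecaster's view. The mismatch would forfeit the best orbital overlap, and the bridged product would also push the saddle point up. The forecaster reasoned that an exothermic step should have its saddle point early on the path.

I turn to the calculation, one question at a time. How many stages are there? The path has a single stage.

How long are the forming bonds? The optimised structure has C2-C6 at 2.41 Å at the transition state. The forecast of 2.22 Å for C2-C6 turned out 0.19 Å too short. The second new bond stands with C7-C4 at 2.24 Å. The forecast of 2.32 Å for C7-C4 turned out 0.08 Å too long, which counts as a hit. C7-C4 at the transition state, 2.24 Å, is shorter than C2-C6, 2.41 Å. The forecast that C2-C6 would be the shorter of the two does not hold. For scale, I set beside them C2-C6 at 1.54 Å at the product end of the path and C7-C4 at 1.53 Å.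

Lengths alone leave me short of a measure of progress, so I go to the electrons. Bond orders are Wiberg bond orders in the IAO basis and charges are IAO charges, at B3LYP-D3(BJ)/def2-SVP. At the saddle point I find a C2-C6 bond order of 0.24 at the transition state and a C7-C4 bond order of 0.28. Around the ring and the triple bond, the computed structure has a C1-C8 bond order of 1.31, a C2-C1 bond order of 1.52 and a C8-C7 bond order of 1.53, and the old triple bond shows a C6-C4 bond order of 2.38. C2-C6 stands at 25% of its change in bond order, and C7-C4 stands at 29% of its change in bond order. The two forming bonds have made 27% of their change in bond order on average. At the transition state, C7-C4 and C2-C6 are about equally far along. The blind forecast that the transition state would be early holds: the transition state is early.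

Which way does charge move? Partner A has given up 0.09 e of charge at the transition state, and partner B has taken up 0.09 e of charge at the transition state. The orbitals come in here as well: the gap from the HOMO of partner A to the LUMO of partner B at B3LYP-D3(BJ)/def2-SVP, 4.9 eV, is smaller than the gap from the HOMO of partner B to the LUMO of partner A at B3LYP-D3(BJ)/def2-SVP, 6.3 eV.

Now I need energies. Here the level is ωB97M-V/def2-TZVP//B3LYP-D3(BJ)/def2-SVP in the gas phase, energies are told in electronic energy and a barrier is measured from the separated molecules, save where something else is named. What does the whole step release? The step carries a -54.3 kcal/mol reaction energy in electronic energy between the separate, relaxed molecules of the two sides at ωB97M-V/def2-TZVP//B3LYP-D3(BJ)/def2-SVP in the gas phase.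

What does the climb cost, piece by piece? The 15.8 kcal/mol of electronic energy to distort partner A, the 14.8 kcal/mol of electronic energy to distort partner B and the electronic interaction energy of -17.5 kcal/mol between them add up to the barrier of 13.1 kcal/mol in electronic energy above the separated molecules at B3LYP-D3(BJ)/def2-SVP in the gas phase.

One last question, and I take it across the methods. The barrier in electronic energy above the separated molecules in the gas phase, always with the saddle point and the minima on both sides as optimised at B3LYP-D3(BJ)/def2-SVP, comes to 13.1 kcal/mol at B3LYP-D3(BJ)/def2-SVP, 25.8 kcal/mol at B3LYP/6-31G(d), 18.7 kcal/mol at ωB97X-D/def2-SVP, 23.0 kcal/mol at ωB97X-D/def2-TZVP and 20.0 kcal/mol at ωB97M-V/def2-TZVP. The blind forecast of 24.0 kcal/mol for the barrier in electronic energy above the separated molecules at ωB97M-V/def2-TZVP//B3LYP-D3(BJ)/def2-SVP in the gas phase turned out 4.0 kcal/mol too high.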